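Exam question: follow the reaction `C1CC1[N+:9](=[CH2:2])[O-:4].C[C:6](C)=[CH:3]C(F)(F)F>>C[C:6]1(C)[CH2:2][N:9](C2CC2)[O:4][C@H:3]1C(F)(F)F` along its path, from the reactant end to the product end, and state where its transition state lies and how high its barrier stands.

Answer. Two bonds have to be made, C2-C6 and O4-C3. Two drawn double bonds must give way in the same step: C2-N9 drops to a single bond, and C6-C3 drops to a single bond.

The two partners can be read from the drawing. In `[CH2:2]=[N+:9]([O-:4])C1CC1`, N9 carries a formal positive charge and O4 a formal negative charge; N9 is bonded to O4, to the methylene carbon C2 and to a cyclopropyl ring of three carbons. In `C[C:6](C)=[CH:3]C(F)(F)F`, C6 carries two methyl groups, and C3 carries one hydrogen and the trifluoromethyl group. So the methylene end C2 of the one partner meets the dimethyl-substituted carbon C6 of the other, and O4 meets the carbon C3 that bears the trifluoromethyl group. The drawn `C[C:6]1(C)[CH2:2][N:9](C2CC2)[O:4][C@H:3]1C(F)(F)F` holds a five-membered ring of C2, N9, O4, C3 and C6, with the cyclopropyl ring still on N9, both methyl groups still on C6 and the trifluoromethyl group still on C3.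

The step drawn here, read from left to right, is a 1,3-dipolar cycloaddition of a nitrone to an alkene. The transition state on this path is endo, with the trifluoromethyl group as the reference group, and its reacting atoms form a ring of five atoms.

From here on, unless the sentence names something else, read every energy as electronic energy at B3LYP-D3(BJ)/def2-SVP in the gas phase and every barrier as measured from the complex of the two partners. Likewise, the charges are IAO charges and the bond orders are of Wiberg's kind, in the IAO basis.

The atoms to watch are the two pairs that must join, C2 with C6 and O4 with C3. In the calculation, at 25% of the stretch of the path in which the bonds change, the electronic energy at B3LYP-D3(BJ)/def2-SVP in the gas phase is 10.2 kcal/mol above the complex of the two partners, with C2-C6 at 2.44 Å (bond order 0.15), O4-C3 at 2.33 Å (0.14).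

Where does the transition state lie on this stretch? The transition state comes at 50% of the stretch of the path in which the bonds change.

How high does it stand? The climb to it comes out as a 14.9 kcal/mol barrier above the complex of the two partners, in electronic energy at B3LYP-D3(BJ)/def2-SVP in the gas phase. Beside that number stands a 19.5 kcal/mol barrier above the complex of the two partners, in electronic energy at ωB97M-V/def2-TZVP//B3LYP-D3(BJ)/def2-SVP in the gas phase.

Is this transition state early, central or late? Early or late is judged here by the bond orders: on average the two forming bonds have come 41% of their way at the transition state (early under 40%, late over 60%), which makes it central; the place on the way, in per cent of the stretch, is a second measure. The path has a single stage.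

Look again at the same two pairs, C2 with C6 and O4 with C3. Then, on the computed path, at 98% of the stretch of the path in which the bonds change, the electronic energy at B3LYP-D3(BJ)/def2-SVP in the gas phase is 10.6 kcal/mol below the complex of the two partners, with C2-C6 at 1.60 Å (bond order 0.92), O4-C3 at 1.57 Å (0.87). The point at 98% of that stretch is not the path's end: its energy stands 8.3 kcal/mol above the minimum at the product end of the path. The calculation closes with a reaction energy of -18.9 kcal/mol between the minima at the two ends of the path, in electronic energy at B3LYP-D3(BJ)/def2-SVP in the gas phase.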